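`CC(C)C[C:7](=[O:8])[CH:6]=[C:10]=[O:5].C[CH:4]=[O:2]>>CC(C)C[C:7]1=[CH:6][C:10](=[O:5])[O:2][C@@H:4](C)[O:8]1`

`c1ccc(O[C:7]([CH:6]=[C:10]=[O:5])=[O:8])cc1.C[CH:4]=[O:2]>>C[C@@H:4]1[O:8][C:7](Oc2ccccc2)=[CH:6][C:10](=[O:5])[O:2]1`

Taken from left to right as drawn, the one reaction is a [4+2] cycloaddition of an alpha-oxoketene with a carbonyl compound to a 1,3-dioxin-4-one and so is the other.

The isobutyl member and the phenoxy member differ at one place: the group on C7 is an isobutyl group in the one and a phenoxy group in the other. The isobutyl group is joined to C7 through its methylene carbon, the phenoxy group through its oxygen atom. The left-hand side of each reaction holds two molecules, an alpha-oxoketene and acetaldehyde. In the alpha-oxoketene, C7 is a carbonyl carbon with O8 as its oxygen, and it is bonded to C6 of the ketene unit C6, C10, O5. In acetaldehyde, C4 is the carbonyl carbon and O2 its oxygen. The right-hand side holds one molecule, with a six-membered ring that contains two ring oxygen atoms. That ring runs from C7 through C6, C10, O2, C4 and O8 back to C7, with O5 as a carbonyl oxygen on C10. Two bonds stand on the right-hand side that the left-hand side lacks: O8-C4 and C10-O2. O8-C7 drops to a single bond. C6-C10 drops to a single bond. C4-O2 drops to a single bond. C7-C6 rises to a double bond. On both sides the changed group sits directly on C7, an atom whose bonds change, and C7 is next to O8 and C6. C10, O2 and C4 lie further off.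

The same structures, those optimised at B3LYP-D3(BJ)/def2-SVP, are used at both levels; right-hand side less left-hand side, taken between the separate, relaxed molecules of the two sides: that is either member's reaction energy; lower means further towards the negative; at 1.0 kcal/mol or less apart, two reaction energies are too close to call; the four reaction energies are electronic energies, computed for the gas phase. The isobutyl member has a reaction energy of -34.0 kcal/mol at B3LYP-D3(BJ)/def2-SVP, the phenoxy member one of -22.0 kcal/mol; the isobutyl member's reaction energy is the lower of the two, by 12.0 kcal/mol. For the reaction energy at B3LYP-D3(BJ)/def2-TZVP the calculation returns -26.7 kcal/mol for the isobutyl member and -15.1 kcal/mol for the phenoxy member: a difference of 11.6 kcal/mol, and the isobutyl member lies lower. The phenoxy member's reaction energy less the isobutyl member's equals the energy of an exchange on paper, in which the phenoxy member's reaction runs forwards and the isobutyl member's backwards. The shifts from B3LYP-D3(BJ)/def2-SVP to B3LYP-D3(BJ)/def2-TZVP are +7.3 kcal/mol (the isobutyl member) and +6.9 kcal/mol (the phenoxy member); the difference between the two changes by 0.4 kcal/mol, from +12.0 kcal/mol to +11.6 kcal/mol. For 824 pairs from 468 reactions of the class, by size, reaction energies shift by 7.5 kcal/mol in the median and differences change by 0.5 kcal/mol; eight in ten differences change by no more than 1.0 kcal/mol; of 551 pairs with a lower member at B3LYP-D3(BJ)/def2-SVP, that member is still the lower at B3LYP-D3(BJ)/def2-TZVP in 502, the other one in none, and the call is too close in 49; that count includes this pair. In the case of one more pair from this class, take the difference as it stands at B3LYP-D3(BJ)/def2-SVP and use that value at B3LYP-D3(BJ)/def2-TZVP: eight pairs out of ten stay within 1.0 kcal/mol; the lower member stays the lower in 502 of 551 pairs that can be ranked; one reaction energy alone shifts by 7.5 kcal/mol in the median, at least double the 0.5 kcal/mol of a difference; the accuracy of either level is not what these counts test. Held against that rule, this pair's difference changes by 0.4 kcal/mol, within the rule's 1.0 kcal/mol; at B3LYP-D3(BJ)/def2-SVP as at B3LYP-D3(BJ)/def2-TZVP, the lower reaction energy belongs to the isobutyl member.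

How often such an estimate holds was counted on some computed cases of the class; for further cases it may hold less often.

With the geometries unchanged, a better level, ωB97M-V/def2-TZVP, gives reaction energies of -33.0 kcal/mol for the isobutyl member and -21.1 kcal/mol for the phenoxy member.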